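I start with what is drawn. `Fc1ccc([N:5]=[N+:7]=[N-:9])cc1` is an azide. Its three nitrogens run N5, N7, N9 in a chain. N5 bears the para-fluorophenyl ring. N7 stands in the middle with a formal positive charge, and N9 stands bare at the end with a formal negative charge. `c1coc([C:4]#[CH:1])c1` is a terminal alkyne. C4 bears the furan ring, and C1 bears one hydrogen. N5 and N9 are the two ends of the azide. C4 and C1 are the two ends of the triple bond.

These ends can meet in two ways. I write the first one down: `Fc1ccc([N:5]=[N+:7]=[N-:9])cc1.c1coc([C:4]#[CH:1])c1>>Fc1ccc(-[n:5]2[n:7][n:9][cH:1][c:4]2-c2ccco2)cc1`. This is the path of substituted carbon at substituted nitrogen. N5-C4 forms and N9-C1 forms. The fluorophenyl ring and the furan ring end up on neighbouring atoms of the new ring. Now I write the rival down: `Fc1ccc([N:5]=[N+:7]=[N-:9])cc1.c1coc([C:4]#[CH:1])c1>>Fc1ccc(-[n:5]2[n:7][n:9][c:4](-c3ccco3)[cH:1]2)cc1`. This is the path of substituted carbon at terminal nitrogen. N5-C1 forms and N9-C4 forms. Here C1 stands between N5 and C4 in the new ring. Both products hold the same five ring atoms, and the furan ring sits at a different place.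

What would one expect from these ends? The forecaster mistook N5 for the electron-poor end, which in an azide is the terminal nitrogen, N9. It reasoned, also mistakenly, that N9 would hold the larger share of the filled orbital density, though the azide's highest filled orbital is larger on N5. The forecaster thought that the furan ring would push density along the triple bond toward C1. The forecaster expected that C1 would pair with N5 and C4 with N9. The forecaster argued that neighbouring rings on the rival path would have to twist apart and give up some furan conjugation. The forecaster expected that the path of substituted carbon at terminal nitrogen would have the lower barrier.

The barriers come next. Unless the sentence names something else, read every energy as electronic energy at ωB97M-V/def2-TZVP on geometries from B3LYP-D3(BJ)/def2-SVP in the gas phase and every barrier as measured from the separated molecules. The blind forecast that the substituted carbon at terminal nitrogen path would have the lower barrier does not hold: the barrier in electronic energy above the separated molecules at ωB97M-V/def2-TZVP//B3LYP-D3(BJ)/def2-SVP in the gas phase on the substituted carbon at substituted nitrogen path, 18.8 kcal/mol, and that on the substituted carbon at terminal nitrogen path, 18.7 kcal/mol, are about the same.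

I go into the transition states, one at a time. I take the path of substituted carbon at substituted nitrogen. The reacting atoms form a ring of five atoms there. The optimised structure has N5-C4 at 2.33 Å and N9-C1 at 2.05 Å at the transition state of the substituted carbon at substituted nitrogen path. I need a yardstick for progress. Bond orders are Wiberg bond orders in the IAO basis, at B3LYP-D3(BJ)/def2-SVP. N5-C4 has covered 17% of the way to its product bond order at the transition state of the substituted carbon at substituted nitrogen path. N9-C1 has covered 27% of the way to its product bond order.

I move to the path of substituted carbon at terminal nitrogen. Its saddle point has N5-C1 at 2.18 Å and N9-C4 at 2.22 Å at the transition state of the substituted carbon at terminal nitrogen path. N5-C1 has covered 22% of the way to its product bond order. N9-C4 has covered 21% of the way to its product bond order. I put this pair of bonds side by side. N5-C1 and N9-C4 are about equally far along at the transition state of the substituted carbon at terminal nitrogen path. Where do the saddle points sit on their paths? The transition state is early in both paths.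

Now I set the two barriers against each other. The barrier in electronic energy above the separated molecules at ωB97M-V/def2-TZVP//B3LYP-D3(BJ)/def2-SVP in the gas phase of the substituted carbon at terminal nitrogen path and that of the substituted carbon at substituted nitrogen path lie 0.1 kcal/mol apart, which counts as about the same. The substituted carbon at terminal nitrogen path and the substituted carbon at substituted nitrogen path lie too close to name a winner.

Then I turn to the product side, where the new ring stands complete. The reaction energy in electronic energy between the separate, relaxed molecules of the two sides at ωB97M-V/def2-TZVP//B3LYP-D3(BJ)/def2-SVP in the gas phase on the substituted carbon at substituted nitrogen path, -71.8 kcal/mol, is higher than that on the substituted carbon at terminal nitrogen path, -73.9 kcal/mol.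

I finish with a second look at the barriers. The barrier in electronic energy above the separated molecules at B3LYP-D3(BJ)/def2-SVP in the gas phase on the substituted carbon at substituted nitrogen path, 12.4 kcal/mol, and that on the substituted carbon at terminal nitrogen path, 13.2 kcal/mol, are about the same.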